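Look at the two molecules as drawn, `[CH2:9]=[N+:8]([O-:1])c1ccccc1` and `C[C:4]#[C:2]Br`. In the nitrone, N8 carries a phenyl ring, a formal positive charge and the negatively charged O1, and it is doubly bonded to C9, an unsubstituted methylene end. In the alkyne, C4 bears a methyl group and C2 bears bromine. What has to happen? C9-C4 forms and O1-C2 forms, and the result is the ring of `CC1=C(Br)ON(c2ccccc2)C1`. The reacting atoms form a ring of five atoms at the transition state.

How high would you put the climb from the structures alone? The forecaster reasoned that an alkyne has to bend at the transition state and should therefore be a poorer partner than an alkene. It thought that bromine would polarise the triple bond without being a strong activator. The phenyl group was expected to make the nitrone slightly less reactive. For the reaction energy, the forecaster argued that two pi bonds are traded for two sigma bonds and that the step should release a good deal of energy. It expected the weak nitrogen-oxygen single bond of the product to temper that release somewhat.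

Now you need a convention: unless something else is named, an energy here is an electronic energy at ωB97M-V/def2-TZVP on geometries from B3LYP-D3(BJ)/def2-SVP in the gas phase, and a barrier is counted from the separated molecules. For this saddle point the calculation finds an 11.6 kcal/mol barrier in electronic energy above the separated molecules at ωB97M-V/def2-TZVP//B3LYP-D3(BJ)/def2-SVP in the gas phase. On the barrier, the blind forecast of 15.0 kcal/mol for the barrier in electronic energy above the separated molecules at ωB97M-V/def2-TZVP//B3LYP-D3(BJ)/def2-SVP in the gas phase was 3.4 kcal/mol too high. The two sides are separated by a -56.2 kcal/mol reaction energy in electronic energy between the separate, relaxed molecules of the two sides at ωB97M-V/def2-TZVP//B3LYP-D3(BJ)/def2-SVP in the gas phase. The blind forecast of -32.0 kcal/mol for the reaction energy in electronic energy between the separate, relaxed molecules of the two sides at ωB97M-V/def2-TZVP//B3LYP-D3(BJ)/def2-SVP in the gas phase was 24.2 kcal/mol too high.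

Is that the only barrier you can quote? Now change the kind of energy. With zero-point energy you get a 12.7 kcal/mol barrier in electronic energy with zero-point energy above the separated molecules at ωB97M-V/def2-TZVP//B3LYP-D3(BJ)/def2-SVP in the gas phase. Next comes a 12.3 kcal/mol barrier in enthalpy above the separated molecules at ωB97M-V/def2-TZVP//B3LYP-D3(BJ)/def2-SVP in the gas phase. Then the free energy: going from electronic energy to free energy (harmonic, 1 atm) at B3LYP-D3(BJ)/def2-SVP in the gas phase raises the barrier, counted from the separated molecules, by 12.5 kcal/mol. The same saddle point now has a 24.1 kcal/mol barrier in free energy (harmonic, 1 atm) above the separated molecules at ωB97M-V/def2-TZVP//B3LYP-D3(BJ)/def2-SVP in the gas phase.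

What is the treatment of low modes after Grimme? Each vibration's entropy is placed between that of a harmonic oscillator and that of a free rotor, closer to the rotor the softer the vibration, while zero-point energy and enthalpy stay harmonic. Treated this way, the step has a 25.1 kcal/mol barrier in free energy (low modes after Grimme, 1 atm) above the separated molecules at ωB97M-V/def2-TZVP//B3LYP-D3(BJ)/def2-SVP in the gas phase. Changing the standard state gives a 22.2 kcal/mol barrier in free energy (harmonic, 1 M) above the separated molecules at ωB97M-V/def2-TZVP//B3LYP-D3(BJ)/def2-SVP in the gas phase, and with both changes you read a 23.2 kcal/mol barrier in free energy (low modes after Grimme, 1 M) above the separated molecules at ωB97M-V/def2-TZVP//B3LYP-D3(BJ)/def2-SVP in the gas phase.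

Last, keep the geometries and change the level: the barrier in electronic energy above the separated molecules in the gas phase, always with the saddle point and the minima on both sides as optimised at B3LYP-D3(BJ)/def2-SVP, comes to 7.0 kcal/mol at B3LYP-D3(BJ)/def2-SVP, 10.5 kcal/mol at B3LYP-D3(BJ)/def2-TZVP, 13.0 kcal/mol at M06-2X/def2-TZVP, 6.3 kcal/mol at PBE0-D3(BJ)/def2-SVP and 11.6 kcal/mol at ωB97M-V/def2-TZVP.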